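`C[C:2](C)=[CH:1]F.Fc1c(F)c(F)c([C:5](=[O:6])[O:4][OH:10])c(F)c1F>>C[C:2]1(C)[C@@H:1](F)[O:10]1.Fc1c(F)c(F)c([C:5]([OH:6])=[O:4])c(F)c1F`

`C[C:2](C)=[CH:1][N+](=O)[O-].Fc1c(F)c(F)c([C:5](=[O:6])[O:4][OH:10])c(F)c1F>>C[C:2]1(C)[C@@H:1]([N+](=O)[O-])[O:10]1.Fc1c(F)c(F)c([C:5]([OH:6])=[O:4])c(F)c1F`

Taken from left to right as drawn, the one reaction is an epoxidation of an alkene by a peracid (the Prilezhaev reaction) and so is the other.

The one change between the two structures lies on C1: the fluoro member bears a fluorine atom there, and the nitro member bears a nitro group, bonded through its nitrogen. On the left-hand side of each reaction stand an alkene and a peracid, and the peracid is the same molecule in both members. In the alkene, C1 is double-bonded to C2, C2 carries two methyl groups, and C1 carries one hydrogen and the varied group. In the peracid, C5 bears a pentafluorophenyl ring, a double bond to O6 and a single bond to O4, and the chain continues from O4 through O10 to H10. On the right-hand side of each reaction stand an epoxide and a carboxylic acid. The epoxide is a three-membered ring of C1, C2 and O10; the acid has the former H10 on O6. For both members, C2-O10, C1-O10 and H10-O6 are new bonds, while O10-H10 and O10-O4 are lost. C2-C1 drops to a single bond, C5-O6 drops to a single bond, and O4-C5 rises to a double bond. The varied group stands directly on C1, an atom whose bonds change: on the left-hand side C1 is an alkene carbon, on the right-hand side a ring carbon of the epoxide.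

Neither the kind of energy nor the level changes: each number is an electronic reaction energy at B3LYP-D3(BJ)/def2-SVP; two reaction energies within 1.0 kcal/mol of each other are too close to call; otherwise the more negative one is named as the lower; a reaction energy is, for both members, the difference between the separate, relaxed molecules of the two sides, left-hand side subtracted from right-hand side; reactants and products keep their gas-phase structures, and the solvent model is applied to these in a single-point calculation. In the gas phase the reaction energy of the fluoro member is -57.0 kcal/mol and that of the nitro member -50.8 kcal/mol: a difference of 6.2 kcal/mol, and the fluoro member lies lower. The fluoro member's reaction energy in a conductor-like polarizable continuum model of acetonitrile amounts to -60.3 kcal/mol, the nitro member's to -52.7 kcal/mol: a difference of 7.6 kcal/mol, and the fluoro member lies lower. Subtracting the fluoro member's reaction energy from the nitro member's gives the energy of a formal exchange: the nitro member's reaction forwards, the fluoro member's backwards. As the medium changes, the fluoro member's reaction energy shifts by -3.3 kcal/mol, the nitro member's by -1.9 kcal/mol; the difference between the two changes by 1.4 kcal/mol, from +6.2 kcal/mol to +7.6 kcal/mol. In this class, where 570 pairs of 412 reactions are counted, the median shift of a reaction energy is 2.7 kcal/mol in size, the median change of a difference 0.3 kcal/mol; eight in ten differences change by 0.8 kcal/mol or less; a lower member can be named in the gas phase in 314 pairs: in the conductor-like model of acetonitrile the same member is lower in 288, the other in none, and the call is too close in 26; this pair is part of that count. Looking ahead to the next pair of this class, estimate the difference in the conductor-like model of acetonitrile by the one in the gas phase; eight times out of ten the two lie within 0.8 kcal/mol; the ranking is kept in 288 of 314 ranked pairs; for a single reaction energy the median shift is 2.7 kcal/mol, two times the difference's 0.3 kcal/mol or more; the counts compare one setting with the other and give no verdict on the continuum model. This pair's own difference changes by 1.4 kcal/mol between the two settings, outside the rule's 0.8 kcal/mol; the fluoro member stays the lower member, in the gas phase and in the conductor-like model of acetonitrile.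

How often such an estimate holds was counted on some computed cases of the class; for further cases it may hold less often.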